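`CC(C)/[CH:1]=[S+:5]/[O-:2].C[Si](C)(C)[C:3]#[CH:7]`

Five atoms form the ring I have to watch: C1, S5, O2, C3 and C7. Here is the step as drawn, with every label: `CC(C)/[CH:1]=[S+:5]/[O-:2].C[Si](C)(C)[C:3]#[CH:7]>>CC(C)[C@@H:1]1[S:5][O:2][C:3]([Si](C)(C)C)=[CH:7]1`. As drawn, from left to right, this step is a 1,3-dipolar cycloaddition of a sulfine (a thiocarbonyl oxide) to an alkyne.

I read the left side now. C1 carries an isopropyl group and one hydrogen. C1 is double-bonded to S5. S5 carries the formal plus charge and is bonded to O2. O2 carries the formal minus charge. That is the sulfine. Then the right side. C3 carries the trimethylsilyl group. C3 is triple-bonded to C7, and C7 carries a hydrogen. That is the alkyne.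

Now the product side. C1 is bonded to S5 and to C7. S5 is bonded to O2. O2 is bonded to C3. C3 keeps the trimethylsilyl group, and C3 is drawn double to C7. The isopropyl group stays on C1. So the ring closes through two new bonds. C1-C7 forms. O2-C3 forms. C1-S5 drops to a single bond. I note the regiochemistry as drawn: O2 ends on the carbon with the trimethylsilyl group, and C1 ends on the carbon with the hydrogen.

I fix two conventions now. Energies are given in electronic energy at B3LYP-D3(BJ)/def2-SVP in the gas phase, unless something else is named, and a barrier is counted from the complex of the two partners. The charges are IAO charges and the bond orders are of Wiberg's kind, in the IAO basis.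

I go along the path. I look at C1-C7 and O2-C3. 1% into the stretch of the path in which the bonds change, the electronic energy at B3LYP-D3(BJ)/def2-SVP in the gas phase stands at 7.4 kcal/mol above the complex of the two partners; C1-C7 is 2.59 Å long (bond order 0.07), O2-C3 is 2.74 Å long (0.05).

Where does the transition state lie? The transition state lies at 34% of the stretch of the path in which the bonds change. What does that make of the transition state? Judged by how far the bond changes have come, the transition state is early. How high does it stand? The calculation gives a barrier of 15.5 kcal/mol in electronic energy above the complex of the two partners at B3LYP-D3(BJ)/def2-SVP in the gas phase. Next to it stands a barrier of 23.1 kcal/mol in electronic energy above the complex of the two partners at ωB97M-V/def2-TZVP//B3LYP-D3(BJ)/def2-SVP in the gas phase.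

Which new bond has come further at that transition state? C1-C7 is further along than O2-C3 at the transition state. Do C1-C7 and O2-C3 change together, or one after the other? Along the path O2-C3 lags behind C1-C7. At which points of the stretch does each of them reach its midway mark? C1-C7 is half changed at 37% of the stretch of the path in which the bonds change, and O2-C3 is half changed at 61% of that stretch. Along the path the bonds change in one stage.

I look again at C1-C7 and O2-C3. 75% into the stretch of the path in which the bonds change, the electronic energy at B3LYP-D3(BJ)/def2-SVP in the gas phase stands at 9.3 kcal/mol below the complex of the two partners; C1-C7 is 1.57 Å long (bond order 0.95), O2-C3 is 1.90 Å long (0.70). At 75% of that stretch the path is not yet at its end: the energy there lies 42.5 kcal/mol above the minimum at the product end of the path. The step has a -51.8 kcal/mol reaction energy in electronic energy between the minima at the two ends of the path at B3LYP-D3(BJ)/def2-SVP in the gas phase. A basis as small as def2-SVP describes oxidised sulfur poorly. On the same geometries the more reliable ωB97M-V/def2-TZVP gives this step a reaction energy of -42.1 kcal/mol.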